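In `C/[N+:2]([O-:1])=[CH:6]/C1CC1` the nitrogen N2 carries a methyl group and a formal positive charge, and O1 on it carries a formal negative charge. The carbon C6, double-bonded to N2, bears one hydrogen and a cyclopropyl ring. In `C[C:4](CC#N)=[CH2:9]` the inner alkene carbon C4 bears a methyl group and a methylene group that ends in the cyano group, while C9 is a bare methylene end. The reaction as drawn is `C/[N+:2]([O-:1])=[CH:6]/C1CC1.C[C:4](CC#N)=[CH2:9]>>C[N:2]1[O:1][CH2:9][C@@:4](C)(CC#N)[C@@H:6]1C1CC1`.

What must change on the way to the product? Two bonds form: C6-C4 and O1-C9. C6-N2 drops to a single bond, and C4-C9 drops to a single bond. The product `C[N:2]1[O:1][CH2:9][C@@:4](C)(CC#N)[C@@H:6]1C1CC1` has a ring of five atoms, N2, O1, C9, C4 and C6, and C4 now carries four carbon neighbours.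

As drawn, from left to right, this step is a 1,3-dipolar cycloaddition of a nitrone to an alkene.

Where do the structures come from? The saddle point, of exo shape, and the minima on both sides were optimised at B3LYP-D3(BJ)/def2-SVP. Every other level here is a single point on those structures.

How high is the barrier at the level of the optimisation, and what does the reaction energy come to there? Energies are given in electronic energy at B3LYP-D3(BJ)/def2-SVP in the gas phase and a barrier is counted from the separated molecules, unless something else is named. The calculation gives a barrier of 11.6 kcal/mol at B3LYP-D3(BJ)/def2-SVP in the gas phase, in electronic energy, above the separated molecules. For the step from end to end, it arrives at a reaction energy of -27.1 kcal/mol at B3LYP-D3(BJ)/def2-SVP in the gas phase, in electronic energy, between the separate, relaxed molecules of the two sides.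

What does a change of basis set alone give, with the functional kept? The single points yield a barrier of 18.0 kcal/mol at B3LYP-D3(BJ)/def2-TZVP//B3LYP-D3(BJ)/def2-SVP in the gas phase, in electronic energy, above the separated molecules. For the two ends of the step they yield a reaction energy of -18.7 kcal/mol at B3LYP-D3(BJ)/def2-TZVP//B3LYP-D3(BJ)/def2-SVP in the gas phase, in electronic energy, between the separate, relaxed molecules of the two sides. Set against B3LYP-D3(BJ)/def2-SVP, B3LYP-D3(BJ)/def2-TZVP//B3LYP-D3(BJ)/def2-SVP raises the barrier, counted from the separated molecules, by 6.4 kcal/mol; both barriers are in electronic energy in the gas phase.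

And with another functional on that basis set? This time the single points come to a barrier of 19.3 kcal/mol at ωB97X-D/def2-TZVP//B3LYP-D3(BJ)/def2-SVP in the gas phase, in electronic energy, above the separated molecules. The two ends of the step are separated by a reaction energy of -27.5 kcal/mol at ωB97X-D/def2-TZVP//B3LYP-D3(BJ)/def2-SVP in the gas phase, in electronic energy, between the separate, relaxed molecules of the two sides. Set against B3LYP-D3(BJ)/def2-SVP, ωB97X-D/def2-TZVP//B3LYP-D3(BJ)/def2-SVP raises the barrier, counted from the separated molecules, by 7.7 kcal/mol; both barriers are in electronic energy in the gas phase.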